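The forecaster could see the drawn structures, the bonds that change, the level and the medium; it could see no energy, no length and no bond order. The reactant `N[c:5]1[n:8][cH:7][c:6]([CH3:3])[o:9]1` is a five-membered ring made of O9, C5, N8, C7 and C6. C5 bears an amino group and C6 bears the methyl carbon C3. The products are `[O:9]=[C:6]=[CH:7][CH3:3]` and `N[C:5]#[N:8]`. To get from one side to the other, C5-O9 breaks, C7-N8 breaks, C3-C6 breaks and C3-C7 forms, all in the same step.

The forecaster reasoned that O9, C6 and C7 could end as the drawn product only if the methyl group moved from C6 to C7. It reasoned that a ring opening without this shift would leave a carbene at C7, so the shift should already be under way in the same transition state. For the barrier it expected a high cost, since the ring's stabilisation would be given up, two ring bonds would break and the methyl group would have to pass through a bridged arrangement of three centres. The forecaster thought that the amino group on C5 would help somewhat, and it expected the barrier to stay above the ordinary range of pericyclic ring openings all the same. For the geometry it expected the ring bonds to be substantially broken before the methyl transfer was complete. C3-C6 should then be stretched but still present, and C3-C7 should be forming but still long. The forecaster pictured a methyl group bridging C6 and C7, with the breaking bond expected to be somewhat shorter than the forming one. It judged that an advanced ring cleavage and a delayed shift would average to a central transition state.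

The optimised saddle point, in which the reacting atoms form a ring of six atoms, has a single imaginary frequency of 349i cm-1. The migrating methyl carbon is the place to begin. In the reactant the structure has C3-C6 at 1.48 Å at the reactant end of the path, and at the saddle point it has C3-C6 at 1.65 Å at the transition state. On this bond, the forecast of 1.80 Å for C3-C6 was 0.15 Å too long, which counts as a hit. The new contact of the methyl carbon stands with C3-C7 at 2.09 Å. The forecast of 2.05 Å for C3-C7 was 0.04 Å too short, which counts as a hit. The two ring bonds come next: the saddle point shows C5-O9 at 3.02 Å and C7-N8 at 2.56 Å.

How far has each bond come on its way? In what comes next, by bond order is meant the Wiberg bond order in the IAO basis, by charge the IAO charge, at B3LYP-D3(BJ)/def2-SVP. For the ring, C5-O9 has covered 100% of the way to its product bond order at the transition state, and C7-N8 has covered 94% of the way to its product bond order. For the methyl shift, C3-C6 has covered 33% of the way to its product bond order, and C3-C7 has covered 29% of the way to its product bond order. Over the whole set, on average the four forming and breaking bonds stand at 64% of their change in bond order. As to the place of the saddle point on the path, the blind forecast that the transition state would be central does not hold: the saddle point is late.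

The energy remains; the level is M06-2X/def2-TZVP//B3LYP-D3(BJ)/def2-SVP in the gas phase and the energies are given in electronic energy, unless something else is named; a barrier is counted from the minimum at the reactant end of the path. The calculation gives a 34.1 kcal/mol reaction energy in electronic energy between the minima at the two ends of the path at M06-2X/def2-TZVP//B3LYP-D3(BJ)/def2-SVP in the gas phase. The climb to the saddle point comes out as a 96.1 kcal/mol barrier in electronic energy above the minimum at the reactant end of the path at M06-2X/def2-TZVP//B3LYP-D3(BJ)/def2-SVP in the gas phase. Set against this value, the blind forecast of 60.0 kcal/mol for the barrier in electronic energy above the minimum at the reactant end of the path at M06-2X/def2-TZVP//B3LYP-D3(BJ)/def2-SVP in the gas phase was 36.1 kcal/mol too low.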